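This molecule has a thiophene ring sharing an edge with a saturated ring that holds a sulfone sulfur: `[C@H]1(C[C@@H:6]([N:4]([C:7]([CH2:3]CCN)=[O:5])[CH2:1][CH3:2])c2cc(sc2S1(=O)=O)S(=O)(N)=O)C`. The thiophene carries a sulfonamide, and the saturated ring carries a methyl group beside the sulfone. At C6, the ring carbon attached to the thiophene, sits the amide nitrogen N4. The moving part is C7-N4, the bond from the carbonyl carbon to that nitrogen. No bond forms or breaks: this is a turn about the carbon-nitrogen bond of a tertiary amide. N4 also holds an ethyl group, and C7 holds a chain that starts at C3 and ends in an amine. The geometries and energies were obtained with OrbMol v2, which is a neural network potential.

The forecaster worked first, with the kind of step, the drawing and a short note on the start, and no number. The forecaster took C7-N4 for an amide bond with partial double-bond character and placed the saddle point near a perpendicular arrangement, where the nitrogen lone pair left conjugation with the carbonyl and N4 pyramidalised. Crowding among C6, the ethyl group and C3 strained the planar start, and twisting relieved part of that strain, which trimmed the barrier. With C6 beside O5 and the ethyl group facing C3, the start looked like the favoured rotamer, with no extra height to shrink the climb. The sulfone and sulfonamide ring pulled on N4 through C6 and weakened its donation, trimming a little further, while the terminal amine could fold back and hydrogen-bond to O5, which held the start better than the saddle point and added a little. The forecaster judged that these effects roughly cancelled, left the barrier about where a plain tertiary amide in the gas phase sat, and expected the axis to stretch on the way to the saddle point.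

OrbMol v2 imitates ωB97M-V with def2-TZVPD. The calculation then followed the same bond through the whole turn. Energies are gas-phase electronic energy, counted from the starting form. The path takes a climb of 18.0 kcal/mol to the saddle point. The path was traced from a single initial conformer. The end lies at -0.6 kcal/mol against the start, which counts as level. The guess for the barrier, 15.5 kcal/mol, ended up 2.5 kcal/mol too low.

Now to the shape along the path. C6 and C1 trade places: C6 is on the side of O5 at the start, C1 at the end. Two angles track the swap. The dihedral angle O5-C7-N4-C1 moves from about 175° at the start to 68° in the transition structure and to about 0° at the end. The torsion angle O5-C7-N4-C6 passes from about 5° at the start to -74° at the saddle and to about -175° at the end. At the transition state C6 and C1 straddle the carbonyl plane and lean toward O5. The axis itself comes next. At the start C7-N4 is 1.37 Å, at the transition state 1.44 Å, at the end 1.36 Å. For the axis at the saddle point the guess, 1.44 Å, equals what was computed. The sum of the three bond angles at N4 is 360° at the start, about 345° at the saddle point and 360° at the end. C7-C3 moves from 1.52 Å at the start to 1.51 Å at the transition state and to 1.52 Å at the end. The ethyl group has its own story. The dihedral angle C2-C1-N4-C7 reads -37° at the saddle, against about -85° at the start and about -75° at the end, and a turn about C1-N4 comes with the motion. N4-C6 turns as well on the way. Just one of the two paths over the top was computed.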